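`C/[N:5]=[N+:7](\C)[N-:2]C(=O)C(F)F.Br[C:1]#[CH:8]>>C[N:5]1[N:7](C)[N:2](C(=O)C(F)F)[CH:8]=[C:1]1Br`

`C/[N:5]=[N+:7](\C)[N-:2]C(=O)C(F)F.C[C:1]#[CH:8]>>C[N:5]1[N:7](C)[N:2](C(=O)C(F)F)[CH:8]=[C:1]1C`

The pair shown is made of two reactions of a single class: from left to right as drawn, a 1,3-dipolar cycloaddition of an azimine to an alkyne each time.

In the bromo member and the methyl member alike, the left-hand side holds the same azimine: a chain of three nitrogen atoms, N5, N7 and N2, with a methyl group on N5, a methyl group on N7 and a difluoroacetyl group on N2, the formal positive charge on N7 and the formal negative charge on N2. Beside it stands a terminal alkyne, with C1 triple-bonded to C8 and a hydrogen atom on C8. The right-hand side is one uncharged molecule, a five-membered ring of N5, N7, N2, C8 and C1. Two bonds form in both reactions, N5-C1 and N2-C8. The N5-N7 bond drops to a single bond, and the C1-C8 bond drops to a double bond. No bond of the left-hand side is gone. The one group changed is the substituent on C1: a bromine atom in the bromo member, a methyl group in the methyl member. On the left-hand side it sits on C1, an atom whose bonds change, at the alkyne end remote from the hydrogen. On the right-hand side it sits on that same atom, now a ring carbon bonded to N5 and C8.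

Both reaction energies are defined alike: the difference between the separate, relaxed molecules of the two sides, with the left-hand side subtracted; the structures of reactants and products were optimised once, at B3LYP-D3(BJ)/def2-SVP, and both levels use them; reaction energies are ranked with their signs, the more negative being the lower, and not ranked at 1.0 kcal/mol or less apart; gas phase and electronic energy are common to the four reaction energies.

Taken at M06-2X/def2-TZVP, the reaction energy is -63.9 kcal/mol in the bromo member's case and -56.8 kcal/mol in the methyl member's; the two differ by 7.1 kcal/mol, with the bromo member the lower.

For the reaction energy at ωB97M-V/def2-TZVP the calculation returns -67.0 kcal/mol for the bromo member and -59.0 kcal/mol for the methyl member; the two differ by 8.0 kcal/mol, with the bromo member the lower.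

On paper, the methyl member's reaction forwards and the bromo member's backwards add up to an exchange, whose energy is the methyl member's reaction energy less the bromo member's.

The step from M06-2X/def2-TZVP to ωB97M-V/def2-TZVP changes the reaction energy of the bromo member by -3.1 kcal/mol and that of the methyl member by -2.2 kcal/mol; the difference reads +7.1 kcal/mol at M06-2X/def2-TZVP and +8.0 kcal/mol at ωB97M-V/def2-TZVP and so changes by 0.9 kcal/mol.

From 377 reactions of this class 570 pairs were formed and counted: by size, reaction energies shift by 2.8 kcal/mol in the median and differences change by 0.3 kcal/mol; eight in ten differences change by no more than 0.7 kcal/mol; ranking is possible at M06-2X/def2-TZVP for 473 pairs: at ωB97M-V/def2-TZVP the ranking comes out the same in 444, opposite in none, too close to call in 29; this pair was itself counted.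

On a further pair from this class, the difference at M06-2X/def2-TZVP is kept as the estimate at ωB97M-V/def2-TZVP, with 0.7 kcal/mol either way covering eight cases out of ten; in 444 of the 473 ranked pairs the lower member stays the same; the 0.3 kcal/mol of a difference compares with 2.8 kcal/mol for a reaction energy on its own: at least double; what is measured is the change of level, not the error of either level.

Carried over unchanged, this pair's difference would be off by 0.9 kcal/mol, outside the 0.7 kcal/mol allowed; the ranking is the same both times: the bromo member lies lower at M06-2X/def2-TZVP and at ωB97M-V/def2-TZVP.

How often such an estimate holds was counted on some computed cases of the class; for further cases it may hold less often.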